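A: Read this from the left: `Cl[C@H:1]1[CH2:3][CH:7]=[N:4]1>>Cl/[CH:1]=[N:4]\[CH:7]=[CH2:3]`. The reactant is a four-membered ring of three carbons and one nitrogen. The chlorine sits on C1, which also carries one hydrogen. C1 is bonded to N4 and to C3, a methylene group, and C7 carries the double bond to N4.

B: And on the right?

A: An open chain, with the chlorine still on C1 and C3 now a methylene end.

B: Which bonds must change, then?

A: C3-C1 breaks, C3-C7 and N4-C1 each rise to a double bond, and C7-N4 drops to a single bond.

A: As drawn, from left to right, this step is a four-electron ring opening of a 1-azetine.

B: How high is the saddle point on the way to that chain? And how many numbers can one saddle point carry?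

A: We need a convention for the count: energies are given in electronic energy at ωB97M-V/def2-TZVP//B3LYP-D3(BJ)/def2-SVP in the gas phase, unless something else is named, and a barrier is counted from the reactant at its lowest located minimum. On that footing the calculation finds a barrier in electronic energy above the reactant at its lowest located minimum at ωB97M-V/def2-TZVP//B3LYP-D3(BJ)/def2-SVP in the gas phase that comes to 45.0 kcal/mol.

B: What comes next?

A: Zero-point energy, and with it the step has a barrier in electronic energy with zero-point energy above the reactant at its lowest located minimum at ωB97M-V/def2-TZVP//B3LYP-D3(BJ)/def2-SVP in the gas phase that comes to 43.1 kcal/mol.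

B: And enthalpy?

A: The enthalpy of activation is the enthalpy of the transition state minus the enthalpy of the reactant. Here the step has a barrier in enthalpy above the reactant at its lowest located minimum at ωB97M-V/def2-TZVP//B3LYP-D3(BJ)/def2-SVP in the gas phase that comes to 43.1 kcal/mol.

B: Give me that as a shift.

A: Going from electronic energy to enthalpy at B3LYP-D3(BJ)/def2-SVP in the gas phase lowers the barrier, counted from the reactant at its lowest located minimum, by 1.9 kcal/mol.

B: And after that?

A: The step comes out with a barrier in free energy (harmonic, 1 atm) above the reactant at its lowest located minimum at ωB97M-V/def2-TZVP//B3LYP-D3(BJ)/def2-SVP in the gas phase that comes to 43.1 kcal/mol.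

B: What about the treatment of the low modes?

A: The Grimme scheme gives a barrier in free energy (low modes after Grimme, 1 atm) above the reactant at its lowest located minimum at ωB97M-V/def2-TZVP//B3LYP-D3(BJ)/def2-SVP in the gas phase that comes to 43.1 kcal/mol.

B: And the standard state?

A: The harmonic treatment gives a barrier in free energy (harmonic, 1 M) above the reactant at its lowest located minimum at ωB97M-V/def2-TZVP//B3LYP-D3(BJ)/def2-SVP in the gas phase that comes to 43.1 kcal/mol. The Grimme scheme gives a barrier in free energy (low modes after Grimme, 1 M) above the reactant at its lowest located minimum at ωB97M-V/def2-TZVP//B3LYP-D3(BJ)/def2-SVP in the gas phase that comes to 43.1 kcal/mol.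

B: Is there another place to start the count?

A: The minimum at the reactant end of the path is a starting point of its own, and from there the calculation has a barrier in electronic energy above the minimum at the reactant end of the path at ωB97M-V/def2-TZVP//B3LYP-D3(BJ)/def2-SVP in the gas phase that comes to 45.0 kcal/mol.

B: Where does the step lead?

A: The step has a reaction energy of -5.0 kcal/mol in electronic energy between the minima at the two ends of the path at ωB97M-V/def2-TZVP//B3LYP-D3(BJ)/def2-SVP in the gas phase.

B: Is there a second figure for that?

A: The path has a reaction energy of -11.7 kcal/mol in electronic energy between the minima at the two ends of the path at B3LYP-D3(BJ)/def2-SVP in the gas phase.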